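`CCC(=O)[C:6]1=[CH:2][CH2:5][N:3]=[N:1][C@@H:4]1C>>CCC(=O)/[C:6]([CH:2]=[CH2:5])=[CH:4]\C.[N:3]#[N:1]`

`CC(C)[C:6]1=[CH:2][CH2:5][N:3]=[N:1][C@@H:4]1C>>CC(C)/[C:6]([CH:2]=[CH2:5])=[CH:4]\C.[N:3]#[N:1]`

As drawn, from left to right, either reaction is a retro-Diels-Alder loss of dinitrogen from a 3,6-dihydropyridazine to a diene.

The ring and every change within it stay the same in the propanoyl member and the isopropyl member. Each reactant is a six-membered ring of four carbon atoms and two nitrogen atoms, running C6, C2, C5, N3, N1, C4 and back to C6. It has a double bond between C2 and C6 and another between N1 and N3. C5 is a methylene carbon, and C4 is a stereocentre bearing a methyl group. In both reactions C5-N3 and C4-N1 break, and the two nitrogen atoms leave the ring as one molecule. N1-N3 rises to a triple bond. In the carbon skeleton, C5-C2 rises to a double bond, C6-C4 rises to a double bond, and C2-C6 drops to a single bond. The one group that is changed sits on C6: a propanoyl group joined through its carbonyl carbon in the propanoyl member, an isopropyl group joined through its branching carbon in the isopropyl member. C6 is an end of neither breaking bond, and it is directly bonded to C4, an end of C4-N1. Each reaction gives dinitrogen and an open-chain diene, in which C6 carries a vinyl unit made of C2 and C5.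

The energies in both media rest on the geometries optimised in the gas phase; every barrier below is an electronic energy at B3LYP-D3(BJ)/def2-SVP; gaps of 1.0 kcal/mol or less are left uncalled; the two barriers have one kind of zero: the reactant at its lowest located minimum.

In the gas phase the calculation gives 11.6 kcal/mol for the propanoyl member and 9.5 kcal/mol for the isopropyl member; the isopropyl member's is the lower by 2.1 kcal/mol.

For the propanoyl member the barrier in a conductor-like polarizable continuum model of toluene is 12.8 kcal/mol, for the isopropyl member it is 10.6 kcal/mol; the gap is 2.2 kcal/mol, and the lower barrier is the isopropyl member's.

The barriers move by +1.2 kcal/mol for the propanoyl member and by +1.1 kcal/mol for the isopropyl member between the gas phase and the conductor-like model of toluene; the isopropyl member's barrier less the propanoyl member's makes a gap of -2.1 kcal/mol before the change and of -2.2 kcal/mol after, a move of 0.1 kcal/mol.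

For the 315 pairs counted in this class, which 253 reactions make up, the sizes of the moves have these medians: 1.1 kcal/mol for a barrier, 0.2 kcal/mol for a gap; for eight of ten gaps the move is 0.4 kcal/mol or less; 144 of the pairs have a gap that is called in the gas phase: in the conductor-like model of toluene the order is kept in 127 of these, turned round in none and too close to call in 17; the count holds this pair too.

Where a further pair of the class comes in, take the gap in the gas phase as the estimate of the gap in the conductor-like model of toluene, usually to within 0.4 kcal/mol; against a gap's 0.2 kcal/mol, a barrier's own median move is 1.1 kcal/mol: twice as much or more; how true the continuum model is lies outside these numbers.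

Here the gap moves by 0.1 kcal/mol and so lies within the 0.4 kcal/mol that eight of ten keep; the pair's order holds: the isopropyl member has the lower barrier in the gas phase and in the conductor-like model of toluene.

How often such an estimate holds was counted on some computed cases of the class; for further cases it may hold less often.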